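The forecaster could see the structures, the list of changing bonds, the level and the medium; no number of the calculation was in view. The reactant `CCN1C[C@H:6]1[CH2:3][OH:7]` is a three-membered ring of one nitrogen and two carbons. The nitrogen carries an ethyl group, and the ring carbon C6 carries a hydroxymethyl group, made up of C3, O7 and the hydroxyl hydrogen (the former H7). The products are `CCN1C[CH2:6]1`, the same ring with a hydrogen in place of that group, and formaldehyde, `[CH2:3]=[O:7]`. C6-C3 breaks, O7-H7 breaks and C6-H7 forms, while C3-O7 rises to a double bond.

The forecaster pictured a four-center transfer of H7 from O7 to C6, coupled to the cleavage of the carbon-carbon bond. It reasoned that the hydrogen would have to bridge two atoms that are poorly aligned. The forecaster thought the partial bonds would overlap poorly and that the step would be hard to pass without a catalyst. The substituents were thought to do little to help. The nitrogen should be unable to donate into the breaking bond in any useful way, and the ethyl group was thought to be too remote to matter. The forecaster expected a barrier in the range of thermal four-center fragmentations of primary alcohols.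

For the look of the transition state, the forecaster reasoned from the energy of the overall change. It reasoned that the step would be endothermic, since a carbon-carbon bond and an oxygen-hydrogen bond would be traded for a carbon-hydrogen bond and a carbonyl pi bond. The forecaster concluded that the transition state should be late, with the carbon-carbon bond already largely broken. The forecaster expected H7 to stay well bridged between O7 and C6, and it guessed a length for each of those two bonds.

Now the calculation. Energies come next: the level is ωB97M-V/def2-TZVP//B3LYP-D3(BJ)/def2-SVP in the gas phase and the energies are given in electronic energy, unless something else is named; a barrier is counted from the minimum at the reactant end of the path. The path has a single stage. How high does the path climb? The barrier in electronic energy above the minimum at the reactant end of the path in the gas phase, always with the saddle point and the minima on both sides as optimised at B3LYP-D3(BJ)/def2-SVP, comes to 94.9 kcal/mol at B3LYP-D3(BJ)/def2-SVP, 96.3 kcal/mol at M06-2X/def2-TZVP and 96.0 kcal/mol at ωB97M-V/def2-TZVP. The blind forecast of 80.0 kcal/mol for the barrier in electronic energy above the minimum at the reactant end of the path at ωB97M-V/def2-TZVP//B3LYP-D3(BJ)/def2-SVP in the gas phase was 16.0 kcal/mol too low. Splitting the alcohol into the two products comes with a 17.5 kcal/mol reaction energy in electronic energy between the minima at the two ends of the path at ωB97M-V/def2-TZVP//B3LYP-D3(BJ)/def2-SVP in the gas phase.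

The geometry of the hydrogen transfer is the next question. The bond that H7 leaves starts from O7-H7 measuring 0.97 Å at the reactant end of the path and reaches O7-H7 measuring 1.38 Å at the transition state. The forecast of 1.30 Å for O7-H7 was 0.08 Å too short, which counts as a hit. On the receiving side, the new bond ends with C6-H7 measuring 1.10 Å at the product end of the path, and the optimised saddle structure has C6-H7 measuring 1.35 Å at the transition state. The forecast of 1.35 Å for C6-H7 was exactly right, which counts as a hit. For the carbon-carbon bond, the calculation has C6-C3 measuring 1.51 Å at the reactant end of the path and C6-C3 measuring 1.92 Å at the transition state.

How is the electron density shared out along the way, and how far has each bond come? The bond orders are of Wiberg's kind, in the IAO basis and the charges are IAO charges, at B3LYP-D3(BJ)/def2-SVP. Of the two carbons, C6 has a charge of -0.04 e on C6 at the reactant end of the path and then a charge of -0.21 e on C6 at the transition state, and C3 has a charge of -0.03 e on C3 at the reactant end of the path and then a charge of 0.11 e on C3 at the transition state. The two atoms of the hydroxyl group are the other pair: O7 has a charge of -0.54 e on O7 at the reactant end of the path and then a charge of -0.63 e on O7 at the transition state, and H7 has a charge of 0.34 e on H7 at the reactant end of the path and then a charge of 0.39 e on H7 at the transition state.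

The computed structure of the transition state has a C6-H7 bond order of 0.29, an O7-H7 bond order of 0.21 and a C6-C3 bond order of 0.44. On the way to formaldehyde, the carbon-oxygen bond stands at a C3-O7 bond order of 1.19. The bond order of O7-H7 at the transition state, 0.21, is smaller than that of C6-C3, 0.44. Set against the two ends of the path, C6-H7 has made 31% of its change in bond order at the transition state. O7-H7 has made 76% of its change in bond order, and C6-C3 has made 55% of its change in bond order. At the transition state, O7-H7 is further along than C6-H7, and C6-C3 is further along than C6-H7 at the transition state. On average the three forming and breaking bonds stand at 54% of their change in bond order at the transition state. The blind forecast that the transition state would be late does not hold: this is a central transition state.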